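The forecaster had before it the two drawn structures, the list of bonds that change, and the level and medium of the calculation; it had no energy, no length and no bond order. The reactant is `[H]/N=[C:2](\[CH:5]=[CH:9]/C)[NH:4]C`, an open chain in which C2 carries an imine nitrogen, the methylamino nitrogen N4 and the propenyl arm that begins at C5 and runs on to C9. The product is `[H]/N=[C:2]1\[CH-:5][C@H:9](C)[N@@H+:4]1C`. In it N4-C9 forms, and a ring of four atoms closes through N4, C2, C5 and C9. No proton moves in the step. As drawn, N4 keeps its hydrogen and its methyl group and carries a formal positive charge, while C5 carries a formal negative charge next to the carbon-nitrogen double bond at C2.

From these structures the forecaster reasoned that separated charges with no surrounding medium to support them should be costly. It reasoned that closing so small a ring would add to that cost. The forecaster argued that the lone pair on N4 would be shared with the neighbouring carbon-nitrogen double bond and should therefore be a weaker nucleophile. It thought that the short tether would give poor overlap on the way to C9. The forecaster concluded that the step should be strongly uphill and that its barrier should stand above that of a favourable cyclization. Because the step should be uphill, the forecaster inferred that the transition state would look like the product, with the nitrogen already close to C9 and the charge separation largely developed. The forming bond was therefore expected to be fairly short at the saddle point, though still longer than the finished single bond.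

Geometry comes first in the calculation. The path runs in one stage. The saddle point has N4-C9 at 1.91 Å at the transition state, and the closed ring has N4-C9 at 1.55 Å at the product end of the path. For the electronic description, the charges are IAO charges and the bond orders are of Wiberg's kind, in the IAO basis, at B3LYP-D3(BJ)/def2-SVP. The calculation gives a bond order of 0.55 for N4-C9 at the transition state, and N4-C9 stands at 62% of its change in bond order. Around the rest of the ring it gives a bond order of 1.27 for C5-C9, a bond order of 1.29 for C2-C5 and a bond order of 0.89 for N4-C2. The charges on the two atoms that join can be read at both places. The calculation gives N4 with a charge of -0.32 e at the reactant end of the path and C9 with a charge of -0.11 e. At the saddle point it gives N4 with a charge of -0.21 e at the transition state and C9 with a charge of 0.06 e.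

The question of height needs a convention: what follows is electronic energy at ωB97M-V/def2-TZVP on geometries from B3LYP-D3(BJ)/def2-SVP in the gas phase wherever nothing else is named, with each barrier counted from the minimum at the reactant end of the path. The calculation gives a 61.9 kcal/mol barrier in electronic energy above the minimum at the reactant end of the path at ωB97M-V/def2-TZVP//B3LYP-D3(BJ)/def2-SVP in the gas phase. For the whole step it gives a reaction energy of 44.9 kcal/mol in electronic energy between the minima at the two ends of the path at ωB97M-V/def2-TZVP//B3LYP-D3(BJ)/def2-SVP in the gas phase.

The verdicts can now be taken item by item. On the barrier, the blind forecast of 54.0 kcal/mol for the barrier in electronic energy above the minimum at the reactant end of the path at ωB97M-V/def2-TZVP//B3LYP-D3(BJ)/def2-SVP in the gas phase came out 7.9 kcal/mol too low. On the position of the saddle point along the path, the blind forecast that the transition state would be late holds: this is a late transition state. On the length of the new bond, the blind forecast of 1.80 Å for N4-C9 at the transition state came out 0.11 Å too short, which counts as a hit.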